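`C[C:10]#[N+:9][N-:8][C:3](F)=[C:2](C)[CH3:1]`

Notes to self on this nitrile imine. Reading the drawing: C1 is a methyl carbon on C2 and holds H1. C2 carries a second methyl group and a double bond to C3. C3 carries fluorine and is bonded to N8, which has the formal minus charge. N9, with the formal plus charge, is triply bonded to C10, and C10 carries a methyl group of its own. The step as drawn: `C[C:10]#[N+:9][N-:8][C:3](F)=[C:2](C)[CH3:1]>>C/[CH:10]=[N:9]/[N:8]=[C:3](/F)[C:2](C)=[CH2:1]`.

Two bonds are drawn as made or broken at the hydrogen: H1-C1 breaks and H1-C10 forms. Count along the chain from C1 through C2, C3, N8 and N9 to C10: six atoms, with H1 drawn on one terminus in the reactant and on the other in the product. Along that chain the drawn product alternates: double at C1-C2, single at C2-C3, double at C3-N8, single at N9-N8, double at N9-C10. The reactant has one double bond and one triple bond in the chain, the product three double bonds, and the formal charges are gone. C2 keeps its methyl group, C3 keeps its fluorine, and C10 ends up holding both the former H1 and its methyl group.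

As drawn, from left to right, this step is a [1,6] shift of hydrogen from a methyl group, cis to the dipole on the far carbon of the vinyl group, to the nitrile carbon of an N-vinyl nitrile imine, giving an azine. This shift is one of two rival steps of this nitrile imine, and this calculation does not show it to beat the other, ring closure to a 4H-pyrazole; with fluorine on its inner carbon the product has an azine's skeleton, but strictly it is a hydrazonoyl fluoride.

What the drawing leaves open is where the transition state lies and how high the barrier is. For the numbers, here the level is B3LYP-D3(BJ)/def2-SVP in the gas phase, energies are told in electronic energy and a barrier is measured from the minimum at the reactant end of the path, save where something else is named. Throughout, bond orders are Wiberg bond orders in the IAO basis.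

The bonds to watch are H1-C1 and H1-C10. 24% of the way along the stretch of the path in which the bonds change, the electronic energy at B3LYP-D3(BJ)/def2-SVP in the gas phase lies 14.2 kcal/mol above the minimum at the reactant end of the path; H1-C10 measures 1.75 Å (bond order 0.11), H1-C1 measures 1.13 Å (0.83).

Where does the transition state lie? The transition state is reached at 48% of the stretch of the path in which the bonds change. How far have the bond changes come there? Judged by how far the bond changes have come at the transition state, 44% on average (under 40% early, over 60% late), the transition state is central; the per cent of the stretch says where it lies on the way, which is another measure. The path has a single stage.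

How high is the barrier? The climb comes out as a 19.8 kcal/mol barrier at B3LYP-D3(BJ)/def2-SVP in the gas phase, in electronic energy, above the minimum at the reactant end of the path. Beside it stands a 22.6 kcal/mol barrier at ωB97M-V/def2-TZVP//B3LYP-D3(BJ)/def2-SVP in the gas phase, in electronic energy, above the minimum at the reactant end of the path.

And how do H1-C10 and H1-C1 stand at the close of the stretch? 100% of the way along the stretch of the path in which the bonds change, the electronic energy at B3LYP-D3(BJ)/def2-SVP in the gas phase lies 2.8 kcal/mol above the minimum at the reactant end of the path; H1-C10 measures 1.10 Å (bond order 0.87), H1-C1 measures 2.00 Å (0.04). From the point at 100% of that stretch the energy has 28.5 kcal/mol yet to fall to the minimum at the product end of the path. The calculation gives a reaction energy of -25.7 kcal/mol at B3LYP-D3(BJ)/def2-SVP in the gas phase, in electronic energy, between the minima at the two ends of the path.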